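Start at the reactant end, with every bond still as drawn. One partner is the three-membered ring ketone `C1C[C:4]1=[O:2]`, whose carbonyl carbon C4 carries the oxygen O2. The other is the amide `O=[CH:7][NH2:5]`, in which C7 holds the hydrogen H7 and the neighbouring nitrogen N5 holds the hydrogen H5. The products are the ring alcohol `C1C[CH:4]1[OH:2]` and `O=[C:7]=[NH:5]`.

Reading the two sides against each other gives the bookkeeping. Two hydrogens move from the amide to the ketone. H7 goes to carbon: C7-H7 breaks and C4-H7 forms. H5 goes to oxygen: N5-H5 breaks and O2-H5 forms. C4-O2 drops to a single bond, and C7-N5 rises to a double bond. The reacting atoms C4, O2, H5, N5, C7 and H7 close a ring of six atoms at the transition state.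

That leaves several things open. Does the transfer of the two hydrogens run through one stage or through an intermediate? Where on the path does the top of the hill lie? Which of the four bonds to hydrogen has come how far there? And how high is the hill?

Two conventions are needed for what comes next: the bond orders are of Wiberg's kind, in the IAO basis and the charges are IAO charges, and barriers are counted from the complex of the two partners; unless something else is named they are given in electronic energy, in the gas phase, at B3LYP-D3(BJ)/def2-SVP.

On the shape of the route, the calculation finds that the path has a single stage.

Now to the top, where the thing to look at is each hydrogen between its old atom and its new one. The calculation finds that 46% into the stretch of the path in which the bonds change, the electronic energy at B3LYP-D3(BJ)/def2-SVP in the gas phase stands at 33.8 kcal/mol above the complex of the two partners; C4-H7 is 1.27 Å long (bond order 0.53), O2-H5 is 1.29 Å long (0.34), C7-H7 is 1.41 Å long (0.37), N5-H5 is 1.19 Å long (0.54). This point is the saddle itself: the transition state lies at 46% of the stretch of the path in which the bonds change. As for its character, judged by how far the bond changes have come, the transition state is central.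

How do the two transfers stand against each other at that point? For the two new bonds, C4-H7 is further along than O2-H5 at the transition state. Setting the hydrogen on carbon against the one leaving nitrogen, at the transition state, N5-H5 is less advanced than C4-H7. For H5 itself, between its two heteroatoms, at the transition state, N5-H5 and O2-H5 are about equally far along.

The midpoints of the single bonds along the route can be placed too. For the hydrogen that goes to carbon, C4-H7 is half changed at 43% of the stretch of the path in which the bonds change, and C7-H7 is half changed at 43% of that stretch. For the hydrogen that goes to oxygen, O2-H5 is half changed at 50% of that stretch, and N5-H5 is half changed at 50% of that stretch.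

How high is the hill? The calculation gives a barrier of 33.8 kcal/mol in electronic energy above the complex of the two partners at B3LYP-D3(BJ)/def2-SVP in the gas phase. A second treatment of the energy on the same geometry gives a barrier of 40.9 kcal/mol in electronic energy above the complex of the two partners at ωB97M-V/def2-TZVP//B3LYP-D3(BJ)/def2-SVP in the gas phase.

What remains is the product end, where the question is how each hydrogen sits on its new atom and what is left of its old bond. There the calculation finds that 98% into the stretch of the path in which the bonds change, the electronic energy at B3LYP-D3(BJ)/def2-SVP in the gas phase stands at 7.7 kcal/mol above the complex of the two partners; C4-H7 is 1.08 Å long (bond order 0.90), O2-H5 is 0.97 Å long (0.76), C7-H7 is 1.87 Å long (0.04), N5-H5 is 1.72 Å long (0.11).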